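What the forecaster had in hand were the structures, the list of bonds that change, the level and the medium; it had no number of the calculation. The reaction as drawn is `CCC[C:8]#[N+:2][S-:1].c1csc([CH:4]=[CH2:3])n1>>CCC[C:8]1=[N:2][S:1][CH2:3][C@@H:4]1c1nccs1`. The step drawn here, read from left to right, is a 1,3-dipolar cycloaddition of a nitrile sulfide to an alkene. Partner A is `CCC[C:8]#[N+:2][S-:1]`, which bears S1, N2 and C8, and partner B is `[CH2:3]=[CH:4]c1nccs1`, which bears C3 and C4. In the first structure the atoms S1, N2 and C8 form a chain, S1 carries the negative formal charge, N2 carries the positive one, and a propyl chain stands on C8. In the second structure a thiazole ring bears a vinyl group through the ring carbon between its sulfur and its nitrogen: C4 is the vinyl carbon on that ring, and C3 is the terminal methylene. The product carries a five-membered ring made of one sulfur, one nitrogen and three carbon atoms, with the propyl chain and the thiazole ring on neighbouring ring carbons. C8-C4 and S1-C3 are the new bonds. C4-C3 drops to a single bond, and C8-N2, drawn triple on the left, is drawn double on the right.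

From these drawings the forecaster built its picture. The forecaster reasoned that the dipole is an unstable, high-energy species. It argued that trading pi bonds for sigma bonds and a ring would release a great deal of energy. The forecaster concluded that the barrier should be low and the transition state early. Long forming bonds would go with that position on the path. The forecaster assumed that counting from the complex of the two partners would add to the height. For C8-C4 the forecaster assumed a separation typical of a forming carbon-carbon bond. The forecaster reasoned that sulfur is large and polarizable and that its bond to carbon is long and weak. S1-C3 should therefore stay long at the saddle point.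

The calculation takes up these questions one at a time, beginning with the shape of the path. Along the path the bonds change in one stage. The finished ring gives the scale for the two new bonds, with a C8-C4 distance of 1.54 Å at the product end of the path and an S1-C3 distance of 1.85 Å. The next question is how open the forming bonds are at the saddle point. The optimised structure has a C8-C4 distance of 2.27 Å at the transition state. The forecast of 2.24 Å for C8-C4 came out 0.03 Å too short, which counts as a hit. The second forming bond comes out with an S1-C3 distance of 2.55 Å. For the sulfur contact, the forecast of 2.58 Å for S1-C3 came out 0.03 Å too long, which counts as a hit.

Distances alone leave open how much bonding has developed, and the electron distribution speaks to that. By bond order is meant the Wiberg bond order in the IAO basis, by charge the IAO charge, at B3LYP-D3(BJ)/def2-SVP. The forming bonds show a bond order of 0.26 for C8-C4 at the transition state and a bond order of 0.36 for S1-C3. The two links that are multiple in the partners stand at a bond order of 2.20 for C8-N2 and a bond order of 1.53 for C4-C3. In terms of progress, C8-C4 has made 28% of its change in bond order, and S1-C3 has made 35% of its change in bond order. On average the two forming bonds stand at 32% of their change in bond order, and the saddle point has a synchronicity of 0.88 at the transition state. As to where the saddle point lies on the path, the blind forecast that the transition state would be early holds: the saddle point is early. The sulfur end of partner A carries -0.14 e on S1 at the reactant end of the path and then 0.04 e on S1 at the transition state. At its carbon end the values are 0.12 e on C8 at the reactant end of the path and 0.14 e on C8 at the transition state.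

The energies come next. The level is ωB97M-V/def2-TZVP//B3LYP-D3(BJ)/def2-SVP in the gas phase and the energies are given in electronic energy, unless something else is named; a barrier is counted from the complex of the two partners. Partner A has the HOMO of partner A at -5.7 eV at B3LYP-D3(BJ)/def2-SVP and the LUMO of partner A at -0.2 eV at B3LYP-D3(BJ)/def2-SVP. Partner B has the HOMO of partner B at -6.4 eV at B3LYP-D3(BJ)/def2-SVP and the LUMO of partner B at -1.7 eV at B3LYP-D3(BJ)/def2-SVP. Across the two partners, the gap from the HOMO of partner A to the LUMO of partner B at B3LYP-D3(BJ)/def2-SVP, 4.0 eV, is smaller than the gap from the HOMO of partner B to the LUMO of partner A at B3LYP-D3(BJ)/def2-SVP, 6.2 eV. Bringing them into their saddle-point shapes has a price for each: the electronic distortion energy of partner B at B3LYP-D3(BJ)/def2-SVP in the gas phase, 5.9 kcal/mol, is smaller than that of partner A, 16.0 kcal/mol. The contact between them brings an electronic interaction energy of -23.6 kcal/mol between the two distorted partners at the transition state at B3LYP-D3(BJ)/def2-SVP in the gas phase. Between the two ends of the step the calculation arrives at a reaction energy of -40.6 kcal/mol in electronic energy between the minima at the two ends of the path at ωB97M-V/def2-TZVP//B3LYP-D3(BJ)/def2-SVP in the gas phase. The remaining quantity is the climb to the saddle point, compared across the methods. The barrier in electronic energy above the complex of the two partners in the gas phase, always with the saddle point and the minima on both sides as optimised at B3LYP-D3(BJ)/def2-SVP, comes to 9.7 kcal/mol at B3LYP-D3(BJ)/def2-SVP, 9.5 kcal/mol at B3LYP-D3(BJ)/6-31G(d), 7.8 kcal/mol at PBE0-D3(BJ)/def2-SVP, 12.7 kcal/mol at ωB97X-D/6-311+G(d,p) and 11.8 kcal/mol at ωB97M-V/def2-TZVP. Last comes the height of the barrier: the blind forecast of 10.5 kcal/mol for the barrier in electronic energy above the complex of the two partners at ωB97M-V/def2-TZVP//B3LYP-D3(BJ)/def2-SVP in the gas phase came out 1.3 kcal/mol too low, which counts as a hit.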